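`C[C:2](=[O:5])[C-:4](C)[N+:6]#[C:1]c1ccoc1`

Start with what is drawn, and take nothing else for granted. C1 carries a furan ring and is triply bonded to the positively charged N6. N6 is joined to the negatively charged C4, which bears a methyl group and the carbonyl carbon C2. C2 holds a second methyl group and the doubly bonded O5. The reaction as drawn is `C[C:2](=[O:5])[C-:4](C)[N+:6]#[C:1]c1ccoc1>>C[c:2]1[o:5][c:1](-c2ccoc2)[n:6][c:4]1C`. The chain O5, C2, C4, N6, C1 has its two ends joined in the product, so C1-O5 is the one new bond. In the ring of the product, C2-O5 drops to a single bond, C1-N6 drops to a double bond and C4-C2 rises to a double bond. The step drawn here, read from left to right, is a ring closure of a C-acyl nitrile ylide to an oxazole.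

What has to be known next? How high is the barrier of this step, and what does "the barrier" mean: which kind of energy, counted from which point?

Before any number comes the convention: unless something else is named, barriers are counted from the reactant at its lowest located minimum and given in electronic energy, in the gas phase, at ωB97M-V/def2-TZVP//B3LYP-D3(BJ)/def2-SVP. On that convention, the calculation gives the step a barrier of 5.7 kcal/mol at ωB97M-V/def2-TZVP//B3LYP-D3(BJ)/def2-SVP in the gas phase, in electronic energy, above the reactant at its lowest located minimum.

Is that still the number once zero-point energy enters? With that term, the step has a barrier of 5.2 kcal/mol at ωB97M-V/def2-TZVP//B3LYP-D3(BJ)/def2-SVP in the gas phase, in electronic energy with zero-point energy, above the reactant at its lowest located minimum. And in enthalpy? Here the count comes to a barrier of 4.8 kcal/mol at ωB97M-V/def2-TZVP//B3LYP-D3(BJ)/def2-SVP in the gas phase, in enthalpy, above the reactant at its lowest located minimum.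

Free energy is the next thing to ask for. The harmonic treatment assigns the step a barrier of 5.5 kcal/mol at ωB97M-V/def2-TZVP//B3LYP-D3(BJ)/def2-SVP in the gas phase, in free energy (harmonic, 1 atm), above the reactant at its lowest located minimum. Does the treatment of the low modes matter? Handled after Grimme, they give a barrier of 5.6 kcal/mol at ωB97M-V/def2-TZVP//B3LYP-D3(BJ)/def2-SVP in the gas phase, in free energy (low modes after Grimme, 1 atm), above the reactant at its lowest located minimum.

A sceptic also asks what reference these free energies refer to. A standard state is the reference for which a free energy is quoted: for a dissolved species a fixed concentration, for a gas a fixed pressure. With the concentration as reference, the harmonic treatment yields a barrier of 5.5 kcal/mol at ωB97M-V/def2-TZVP//B3LYP-D3(BJ)/def2-SVP in the gas phase, in free energy (harmonic, 1 M), above the reactant at its lowest located minimum. Combined with the low modes after Grimme, that reference yields a barrier of 5.6 kcal/mol at ωB97M-V/def2-TZVP//B3LYP-D3(BJ)/def2-SVP in the gas phase, in free energy (low modes after Grimme, 1 M), above the reactant at its lowest located minimum.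

One question remains: from where is the count taken? The reactant at its lowest located minimum is one zero, and the minimum at the reactant end of the path is another. The path itself shows a barrier of 2.2 kcal/mol at ωB97M-V/def2-TZVP//B3LYP-D3(BJ)/def2-SVP in the gas phase, in electronic energy, above the minimum at the reactant end of the path.

Where does the step lead? The calculation gives a -44.6 kcal/mol reaction energy at B3LYP-D3(BJ)/def2-SVP in the gas phase, in electronic energy, between the minima at the two ends of the path. The step shows a -52.5 kcal/mol reaction energy at ωB97M-V/def2-TZVP//B3LYP-D3(BJ)/def2-SVP in the gas phase, in electronic energy, between the minima at the two ends of the path.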